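Start with the groups around the reacting atoms in `C/[CH:5]=[C:1](\O)[N:4](C)[C:2](N)=O`. C1 carries a hydroxyl group, is double-bonded to C5 and is single-bonded to N4. C5 bears a methyl group and one hydrogen. N4 bears a methyl group of its own and is joined to C2, the carbonyl carbon of a primary amide unit, so N4 sits between an enol carbon and a carbamoyl carbon. In the product `C[CH:5]([C:2](N)=O)/[C:1](O)=[N:4]/C` that carbamoyl group stands on C5, and N4 keeps only its methyl group and C1.

Reading one drawing against the other, the carbamoyl group moves from nitrogen to carbon. The bond N4-C2 breaks. The bond C2-C5 forms. The bond C1-C5 drops to a single bond, and the bond N4-C1 rises to a double bond. The hydroxyl group stays on C1 throughout, and the amide unit on C2 goes across unchanged. The reacting atoms are C1, C2, N4 and C5, and at the saddle point they form a ring of four atoms.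

The saddle point and the minima on both sides of it were optimised at B3LYP-D3(BJ)/def2-SVP in the gas phase. Each of the other levels is a single point on those geometries. For somebody who wants to quote a number for this migration, two things are open. How high is the barrier? And how far does the answer depend on the level that is named beside it?

A word on conventions comes before any energy: what follows is electronic energy at B3LYP-D3(BJ)/def2-SVP in the gas phase wherever nothing else is named, with each barrier counted from the minimum at the reactant end of the path.

The shifts come next, taken one level at a time, beginning with the level that keeps the same basis set. In the calculation, going from B3LYP-D3(BJ)/def2-SVP to B3LYP/def2-SVP//B3LYP-D3(BJ)/def2-SVP, in electronic energy in the gas phase, moves the barrier, counted from the minimum at the reactant end of the path, by 0.2 kcal/mol, which counts as about the same. Turning to the next level on the same geometries, going from B3LYP-D3(BJ)/def2-SVP to M06-2X/def2-TZVP//B3LYP-D3(BJ)/def2-SVP, in electronic energy in the gas phase, moves the barrier, counted from the minimum at the reactant end of the path, by 0.7 kcal/mol, which counts as about the same.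

Now the reaction energies, in the same order of levels. At the geometry's own level the step has a reaction energy in electronic energy between the minima at the two ends of the path at B3LYP-D3(BJ)/def2-SVP in the gas phase that comes to -4.3 kcal/mol. The single points then give a reaction energy in electronic energy between the minima at the two ends of the path at B3LYP/def2-SVP//B3LYP-D3(BJ)/def2-SVP in the gas phase that comes to -4.2 kcal/mol. After that comes a reaction energy in electronic energy between the minima at the two ends of the path at M06-2X/def2-TZVP//B3LYP-D3(BJ)/def2-SVP in the gas phase that comes to -4.3 kcal/mol. The remaining level yields a reaction energy in electronic energy between the minima at the two ends of the path at ωB97M-V/def2-TZVP//B3LYP-D3(BJ)/def2-SVP in the gas phase that comes to -5.8 kcal/mol.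

That leaves the barriers themselves for the carbamoyl shift: on the geometries optimised at B3LYP-D3(BJ)/def2-SVP, the saddle point's and those of the minima on both sides, the barrier in electronic energy above the minimum at the reactant end of the path in the gas phase comes to 53.1 kcal/mol at B3LYP-D3(BJ)/def2-SVP, 52.9 kcal/mol at B3LYP/def2-SVP, 53.7 kcal/mol at M06-2X/def2-TZVP and 52.0 kcal/mol at ωB97M-V/def2-TZVP.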